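`[CH:9]#[N+:7][O-:1].COC[C:6](C(F)F)=[O:5]>>COC[C@@:6]1(C(F)F)[O:1][N:7]=[CH:9][O:5]1`

`C=C[C:9]#[N+:7][O-:1].COC[C:6](C(F)F)=[O:5]>>C=C[C:9]1=[N:7][O:1][C@@:6](COC)(C(F)F)[O:5]1`

The pair shown is made of two reactions of a single class: each time, from left to right as drawn, a 1,3-dipolar cycloaddition of a nitrile oxide to a carbonyl group.

Both the hydrogen member and the vinyl member have the same carbonyl compound on the left-hand side, `COC[C:6](=[O:5])C(F)F`, in which C6 carries the double bond to O5, a methoxymethyl group and a difluoromethyl group. Beside it stands a nitrile oxide: `[CH:9]#[N+:7][O-:1]` in the hydrogen member and `C=C[C:9]#[N+:7][O-:1]` in the vinyl member. Each has the chain C9, N7, O1, with a triple bond between C9 and N7, a positive formal charge on N7 and a negative formal charge on O1. The right-hand side is a single uncharged molecule in each member, `COC[C@:6]1(C(F)F)[O:5][CH:9]=[N:7][O:1]1` for the hydrogen member and `C=C[C:9]1=[N:7][O:1][C@@:6](COC)(C(F)F)[O:5]1` for the vinyl member, with a five-membered ring of C6, O1, N7, C9 and O5. Two bonds are new there: C9-O5 and O1-C6. O5-C6 drops to a single bond, and C9-N7 is drawn as a double bond on the right-hand side. The one group that differs is the substituent on C9: a hydrogen atom in the hydrogen member, a vinyl group in the vinyl member. On both sides it sits directly on C9, an atom whose bonds change; on the right-hand side, C9 is the ring carbon between N7 and O5.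

The four reaction energies are electronic energies, computed at B3LYP-D3(BJ)/def2-SVP; one definition serves both members: right-hand side less left-hand side, taken between the separate, relaxed molecules of the two sides; which member has the lower, that is the more negative, reaction energy is said only for differences above 1.0 kcal/mol; in the solvent model no structure is relaxed again: reactants and products stand as optimised in the gas phase. In the gas phase, -35.8 kcal/mol is computed as the reaction energy of the hydrogen member, -37.9 kcal/mol as that of the vinyl member; the two differ by 2.1 kcal/mol, with the vinyl member the lower. The reaction energies in a conductor-like polarizable continuum model of acetonitrile are -33.2 kcal/mol (the hydrogen member) and -35.1 kcal/mol (the vinyl member); the difference comes to 1.9 kcal/mol, and the lower value belongs to the vinyl member. The vinyl member's reaction energy less the hydrogen member's equals the energy of an exchange on paper, in which the vinyl member's reaction runs forwards and the hydrogen member's backwards. On going from the gas phase to the conductor-like model of acetonitrile the reaction energy of the hydrogen member shifts by +2.6 kcal/mol, the one of the vinyl member by +2.8 kcal/mol; that takes the difference from -2.1 kcal/mol to -1.9 kcal/mol: a change of 0.2 kcal/mol. For this class the count runs over 42 pairs, which draw on 42 reactions: a reaction energy shifts by 2.7 kcal/mol in the median, a difference by 0.4 kcal/mol (sizes only); eight in ten differences change by 0.7 kcal/mol at most; a lower member can be named in the gas phase in 40 pairs: in the conductor-like model of acetonitrile the same member is lower in 37, the other in none, and the call is too close in 3; this pair was itself counted for the class. For one more pair from the class, carry the difference in the gas phase over unchanged; eight times out of ten the difference in the conductor-like model of acetonitrile lies within 0.7 kcal/mol of that; the ranking is kept in 37 of 40 ranked pairs; single reaction energies are shifted at least twice as much, 2.7 kcal/mol against 0.4 kcal/mol in the median; what is measured is the change of medium, not the error of the continuum model. This pair's own difference changes by 0.2 kcal/mol between the two settings, within the rule's 0.7 kcal/mol; in the gas phase as in the conductor-like model of acetonitrile, the lower reaction energy belongs to the vinyl member.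

How often such an estimate holds was counted on some computed cases of the class; for further cases it may hold less often.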